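`COC(=O)[C:1](=[CH2:3])[CH2:2][Se@:8](C)=[O:4]`

C3-O4 has to be made and C2-Se8 has to be broken in the step `COC(=O)[C:1](=[CH2:3])[CH2:2][Se@:8](C)=[O:4]>>COC(=O)[C:1]([CH2:3][O:4][Se:8]C)=[CH2:2]`. Read the left side first. C1 carries the ester group and is bonded to two further carbon atoms: C3, a methylene end joined to it by a double bond, and C2, a methylene group joined to it by a single bond. C2 holds Se8, and Se8 carries a methyl group and O4, drawn with a double bond. On the right side the ester group still stands on C1, but the connections have moved. C3 now holds O4, O4 holds Se8, and Se8 keeps its methyl group. C1-C2 rises to a double bond, C3-C1 drops to a single bond, and Se8-O4 drops to a single bond. Nothing in the ester group or on the methyl group of Se8 is redrawn.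

The step drawn here, read from left to right, is a [2,3]-sigmatropic rearrangement of an allylic sulfoxide or selenoxide (the Mislow-Evans type).

The atoms to watch are C3, C1, C2, Se8 and O4; at the transition state they form a ring of five atoms. For the numbers that come next, the level is B3LYP-D3(BJ)/def2-SVP in the gas phase, the energies are given in electronic energy and a barrier is counted from the minimum at the reactant end of the path, unless something else is named. For the changing bonds, by bond order is meant the Wiberg bond order in the IAO basis.

The bonds to read along the path are C3-O4, which forms, and C2-Se8, which breaks. What lengths and bond orders do they have, and what energy goes with them, at a point on the way to the transition state? At 26% of the stretch of the path in which the bonds change, the electronic energy at B3LYP-D3(BJ)/def2-SVP in the gas phase is 6.7 kcal/mol above the minimum at the reactant end of the path, with C3-O4 at 2.17 Å (bond order 0.26), C2-Se8 at 2.25 Å (0.63).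

Where does the transition state lie? The transition state comes at 37% of the stretch of the path in which the bonds change. What do C3-O4 and C2-Se8 show at that point? At 37% of the stretch of the path in which the bonds change, the electronic energy at B3LYP-D3(BJ)/def2-SVP in the gas phase is 7.7 kcal/mol above the minimum at the reactant end of the path, with C3-O4 at 1.99 Å (bond order 0.41), C2-Se8 at 2.34 Å (0.54).

How high is the barrier? The climb comes out as a barrier of 7.7 kcal/mol in electronic energy above the minimum at the reactant end of the path at B3LYP-D3(BJ)/def2-SVP in the gas phase. Beside it stands a barrier of 13.9 kcal/mol in electronic energy above the minimum at the reactant end of the path at ωB97M-V/def2-TZVP//B3LYP-D3(BJ)/def2-SVP in the gas phase.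

How far have the bonds changed at the transition state, counted by bond order? At the transition state the two forming and breaking bonds stand, on average, at 36% of their change in bond order; under 40% counts as early and over 60% as late, so it is early; the per cent of the stretch measures something else, the place on the way. The path has a single stage.

Beyond the transition state, what lengths and bond orders do C3-O4 and C2-Se8 reach, and at what energy? At 98% of the stretch of the path in which the bonds change, the electronic energy at B3LYP-D3(BJ)/def2-SVP in the gas phase is 9.3 kcal/mol below the minimum at the reactant end of the path, with C3-O4 at 1.45 Å (bond order 0.92), C2-Se8 at 2.99 Å (0.06). The path goes on beyond the point at 98% of that stretch: the energy there is still 5.8 kcal/mol above the minimum at the product end of the path. Between the two ends the calculation finds a reaction energy that comes to -15.1 kcal/mol in electronic energy between the minima at the two ends of the path at B3LYP-D3(BJ)/def2-SVP in the gas phase.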